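The forecaster's first look fell on this reaction: `[c:6]1([O-:5])c(/C=N/c2nc(OC)nc(n2)C)cc(cc1Br)Cl.[CH3:3][Cl:2]>>c1(cc([c:6]([O:5][CH3:3])c(c1)Br)/C=N/c1nc(OC)nc(C)n1)Cl.[Cl-:2]`. In kind, the step is a displacement of halide from an alkyl halide by an aryloxide. The substrate carries a formal negative charge on O5, which is bonded to the ring carbon C6. The chloromethane bears Cl2 on C3. Two bonds are at stake: O5-C3 forms and C3-Cl2 breaks. The forecaster pictured a single backside attack of O5 on C3, with Cl2 leaving from the opposite side.

How high should the barrier be? The forecaster reasoned that the aryloxide oxygen would be heavily stabilized. Its charge should spread into the ring, and the halogens and the imine should pull away further density. The forecaster concluded that O5 would be a much weaker nucleophile than a simple alkoxide or plain phenoxide. It reasoned that the electronic energy of the transition state would lie above the isolated molecules. The forecaster assumed that bringing the two species together would add a further cost in free energy.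

How far should the two bonds have changed at the transition state? The forecaster thought that the aryloxide would hold its charge about as comfortably as chloride. It expected a transition state central to somewhat late, with a stretched C3-Cl2 and a fairly well developed O5-C3.

Now the calculation.

Both energies and geometries stem from OrbMol v2, a neural network potential. The zero is the isolated molecules, in gas-phase free energy (low modes after Grimme, 1 atm and 298 K), save where noted.

How high is the climb? The calculation arrives at a barrier of 25.8 kcal/mol. The blind forecast of 23.0 kcal/mol for the barrier lay 2.8 kcal/mol too low. For the two sides of the step, the computed balance is a 22.1 kcal/mol reaction energy, between the separate, relaxed molecules of the two sides. At this level, that balance has the aryloxide holding its charge more comfortably, relative to chloride, than the forecaster thought. The barrier is that of one starting conformer.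

What does the saddle point look like around C3? Its geometry has an angle O5-C3-Cl2 of 177° at the saddle.

How far have the bonds changed there? The charges and the Wiberg bond orders were computed with GFN2-xTB. That structure carries an O5-C3 bond order of 0.45 in the transition state and a C3-Cl2 bond order of 0.40, beside a C6-O5 bond order of 1.31.

What do the two partners show? On their charges, the substrate has given up charge at the saddle point, and the chloromethane has taken up charge at the saddle point.

Which length goes with the breaking bond? The reactant has C3-Cl2 of length 1.80 Å at the reactant end of the path. The saddle point has C3-Cl2 of length 2.38 Å at the saddle point. The guess of 2.17 Å for C3-Cl2 turned out 0.21 Å too short.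

And the forming bond? The product has an O5-C3 separation of 1.46 Å at the product end of the path. The computed saddle point shows O5-C3 of length 1.88 Å at the saddle point. The guess of 1.92 Å for O5-C3 came out 0.04 Å too long. The potential imitates ωB97M-V in def2-TZVPD.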